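What is the barrier of this step, how far is it corrected, and what margin do I keep on a further step of its class?

Start with the ring in which the bonds change: at the saddle point the reacting atoms form a ring of five atoms, and the reaction as drawn names them: `[N-:9]=[N+:8]=[O:2].COc1cccc(C[C:4]#[CH:7])c1>>COc1cccc(C[c:4]2[n:9][n:8][o:2][cH:7]2)c1`. The step drawn here, read from left to right, is a 1,3-dipolar cycloaddition of nitrous oxide to an alkyne.

Nitrous oxide, `[N-:9]=[N+:8]=[O:2]`, is a chain of three atoms. N9 is the terminal nitrogen and carries the formal negative charge, N8 is the central nitrogen and carries the formal positive charge, and O2 is the oxygen at the other end of the chain. The alkyne, `[CH:7]#[C:4]Cc1cccc(OC)c1`, is a terminal one: C7 bears the hydrogen, and C4, joined to C7 by the triple bond, bears a methylene group. That methylene group links the alkyne to a benzene ring, which carries a methoxy group in the meta position.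

Two bonds form, each between an end of the chain and an end of the alkyne: O2-C7 and N9-C4. The product, `COc1cccc(C[c:4]2[cH:7][o:2][n:8][n:9]2)c1`, is drawn neutral and has a new five-membered ring, in which C7 bears O2 and its hydrogen, and C4 bears N9 and the methylene group.

Both barriers start from the separated molecules; B3LYP-D3(BJ)/def2-SVP is the level of geometries, harmonic frequencies and energies alike; the gases are ideal, 1 atm each, 298.15 K; in this class two molecules meet at the saddle point. From electronic to Gibbs free energy a barrier adds three changes: zero-point energy, thermal enthalpy, and entropy times minus the temperature. +10.7 kcal/mol: that is the correction of this step, whose barrier is 23.6 kcal/mol in electronic energy and 34.3 kcal/mol in free energy. Taken alone the entropy term amounts to +10.7 kcal/mol; joining two freely moving molecules into one unit at the saddle point trades translation and rotation for vibration. A median correction of +11.0 kcal/mol comes from 119 counted steps of the class; the range +10.5 kcal/mol to +12.3 kcal/mol covers four of five; the step told here lies inside that range. To estimate a further step of this class, add 11.0 kcal/mol to its electronic barrier and expect to be within 1.3 kcal/mol, as for at least four in five counted steps. Here: 34.6 kcal/mol by the sum, 34.3 kcal/mol by the calculation: 0.3 kcal/mol apart, inside the margin.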